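`COC(=O)[N-:8][N+:2](C)=[CH2:9].C/[CH:1]=[CH:5]/C`

First I read the groups. The ester group sits on N8, which carries the formal negative charge. N2, next to it, bears a methyl group and the formal positive charge. C9 is a bare methylene end, double bonded to N2. In the other molecule C1 and C5 are joined by a double bond, and each bears one methyl group.

Now the whole step: `COC(=O)[N-:8][N+:2](C)=[CH2:9].C/[CH:1]=[CH:5]/C>>COC(=O)[N:8]1[N:2](C)[CH2:9][C@@H:1](C)[C@@H:5]1C`.

The step drawn here, read from left to right, is a 1,3-dipolar cycloaddition of an azomethine imine to an alkene.

I read the changes off the drawing. C9-C1 forms. N8-C5 forms. C9-N2 drops to a single bond, and C1-C5 drops to a single bond. The product holds a five-membered ring of two nitrogens and three carbons.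

How high is the climb? The forecaster judged neither partner to carry a strongly activating group. The forecaster reasoned that a disubstituted alkene would react more sluggishly than a terminal one. How far down does the step go? The forecaster assumed that the step would trade a carbon-carbon pi bond and the delocalized pi system of N8, N2 and C9 for two new sigma bonds. It expected the step to run downhill. It expected the lost ester conjugation and a mild compression in the ring to temper this a little.

I need a convention before any number. The level is ωB97M-V/def2-TZVP//B3LYP-D3(BJ)/def2-SVP in the gas phase, the energies are given in electronic energy and a barrier is counted from the separated molecules, unless something else is named.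

I begin with the bare electronic energy, where the calculation gives a barrier that comes to 8.5 kcal/mol in electronic energy above the separated molecules at ωB97M-V/def2-TZVP//B3LYP-D3(BJ)/def2-SVP in the gas phase. The blind forecast of 20.0 kcal/mol for the barrier in electronic energy above the separated molecules at ωB97M-V/def2-TZVP//B3LYP-D3(BJ)/def2-SVP in the gas phase proved 11.5 kcal/mol too high.

I stay with the separated molecules and take the kinds of energy in turn. With zero-point energy I reach a barrier that comes to 10.2 kcal/mol in electronic energy with zero-point energy above the separated molecules at ωB97M-V/def2-TZVP//B3LYP-D3(BJ)/def2-SVP in the gas phase.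

The enthalpy of activation is the heat content of the saddle point minus that of the starting molecules, zero-point and thermal terms included. For this step I get a barrier that comes to 9.5 kcal/mol in enthalpy above the separated molecules at ωB97M-V/def2-TZVP//B3LYP-D3(BJ)/def2-SVP in the gas phase.

Free energy is next, and I take the harmonic treatment first: it yields a barrier that comes to 23.0 kcal/mol in free energy (harmonic, 1 atm) above the separated molecules at ωB97M-V/def2-TZVP//B3LYP-D3(BJ)/def2-SVP in the gas phase. The treatment of low modes is the next choice, and I note a barrier that comes to 23.2 kcal/mol in free energy (low modes after Grimme, 1 atm) above the separated molecules at ωB97M-V/def2-TZVP//B3LYP-D3(BJ)/def2-SVP in the gas phase.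

The standard state is the last choice. The harmonic treatment now stands at a barrier that comes to 21.1 kcal/mol in free energy (harmonic, 1 M) above the separated molecules at ωB97M-V/def2-TZVP//B3LYP-D3(BJ)/def2-SVP in the gas phase. The low-mode treatment gives a barrier that comes to 21.3 kcal/mol in free energy (low modes after Grimme, 1 M) above the separated molecules at ωB97M-V/def2-TZVP//B3LYP-D3(BJ)/def2-SVP in the gas phase.

Now I move the zero. Here I find a barrier that comes to 13.8 kcal/mol in electronic energy above the complex of the two partners at ωB97M-V/def2-TZVP//B3LYP-D3(BJ)/def2-SVP in the gas phase. The same zero in free energy carries a barrier that comes to 16.4 kcal/mol in free energy (low modes after Grimme, 1 M) above the complex of the two partners at ωB97M-V/def2-TZVP//B3LYP-D3(BJ)/def2-SVP in the gas phase.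

Where does the step lead? I note a reaction energy that comes to -42.7 kcal/mol in electronic energy between the minima at the two ends of the path at B3LYP-D3(BJ)/def2-SVP in the gas phase. I also find a reaction energy that comes to -46.8 kcal/mol in electronic energy between the minima at the two ends of the path at ωB97M-V/def2-TZVP//B3LYP-D3(BJ)/def2-SVP in the gas phase. The two sides show a reaction energy that comes to -52.2 kcal/mol in electronic energy between the separate, relaxed molecules of the two sides at ωB97M-V/def2-TZVP//B3LYP-D3(BJ)/def2-SVP in the gas phase. The blind forecast of -38.0 kcal/mol for the reaction energy in electronic energy between the separate, relaxed molecules of the two sides at ωB97M-V/def2-TZVP//B3LYP-D3(BJ)/def2-SVP in the gas phase proved 14.2 kcal/mol too high.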